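Let us start with what was on the forecaster's desk: the structures, the bonds that change, the level, the medium and the question asked, and no number of the calculation, neither an energy nor a distance.

So we write the step on the board as it saw it: `COc1cccc([SiH2:6][C:7](C)=[O:1])c1>>COc1cccc([SiH2:6][O:1][C:7]C)c1`. The step drawn here, read from left to right, is a 1,2-shift of silicon from carbon to oxygen in an acylsilane.

We read the left side first. Si6 carries two hydrogens and a ring with a methoxy group meta to silicon. Si6 is also bonded to C7, and C7 carries a methyl group and a double bond to O1. On the right, Si6 sits on O1, and C7 has only the methyl group and O1 as neighbours. Si6-O1 forms, Si6-C7 breaks, and C7-O1 drops to a single bond.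

Let us follow the reasoning from there. The forecaster pictured silicon bridging C7 and O1 at once as it moves. It reasoned that silicon would suit such bridging because it is large and forms a much stronger bond to oxygen than to carbon. The forecaster argued that C7 would be left as a carbene centre, and that this would keep the product above the reactant despite the new bond. The forecaster concluded that the step would be endothermic. A transition state resembling the product should go with that, so the forecaster expected a late one. It expected Si6-C7 to be largely broken there and Si6-O1 to be well on the way to its final length. The forecaster thought the aryl ring would lower the barrier a little. It guessed a barrier somewhat above the reaction energy.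

Now we turn to the calculation, and before any energy goes on the board we fix the convention: the level is ωB97X-D/def2-TZVP//B3LYP-D3(BJ)/def2-SVP in the gas phase and the energies are given in electronic energy, unless something else is named; a barrier is counted from the reactant at its lowest located minimum.

We begin with the two ends of the step, where the calculation yields a 30.5 kcal/mol reaction energy in electronic energy between the separate, relaxed molecules of the two sides at ωB97X-D/def2-TZVP//B3LYP-D3(BJ)/def2-SVP in the gas phase. The climb from the reactant comes out as a barrier of 31.7 kcal/mol in electronic energy above the reactant at its lowest located minimum at ωB97X-D/def2-TZVP//B3LYP-D3(BJ)/def2-SVP in the gas phase. The blind forecast of 31.0 kcal/mol for the barrier in electronic energy above the reactant at its lowest located minimum at ωB97X-D/def2-TZVP//B3LYP-D3(BJ)/def2-SVP in the gas phase was 0.7 kcal/mol too low, which counts as a hit.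

Next we walk along the path itself. The path runs in one stage.

Let us take the bond that breaks. The optimised reactant has an Si6-C7 distance of 1.95 Å at the reactant end of the path. Next along the path comes an Si6-C7 distance of 2.10 Å at the transition state. The forecast of 2.30 Å for Si6-C7 was 0.20 Å too long.

On the oxygen side our reference is an Si6-O1 distance of 1.74 Å at the product end of the path. Against it stands an Si6-O1 distance of 1.81 Å at the transition state. The forecast of 1.92 Å for Si6-O1 was 0.11 Å too long, which counts as a hit.

We now leave the distances and look at the bonding. By bond order is meant the Wiberg bond order in the IAO basis, by charge the IAO charge, at B3LYP-D3(BJ)/def2-SVP. On that scale the board holds Si6-O1 with a bond order of 0.48 at the transition state, Si6-C7 with a bond order of 0.41 and C7-O1 with a bond order of 1.57.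

How far have the two bonds come? Si6-O1 has covered 69% of the way to its product bond order, and Si6-C7 has covered 57% of the way to its product bond order. On average the two forming and breaking bonds stand at 63% of their change in bond order. The blind forecast that the transition state would be late holds: the transition state is late.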